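What changes in this step, atom by atom?

Begin with the groups on the reacting atoms, all of them visible in the drawing: `c1ccc([CH:9]=[N+:4]=[N-:7])cc1.CS[CH:5]=[CH2:2]>>CS[C@H:5]1[C@H:9](c2ccccc2)[N:4]=[N:7][CH2:2]1`. As drawn, from left to right, this step is a 1,3-dipolar cycloaddition of a diazo compound to an alkene.

The molecule with the diazo group is phenyldiazomethane. Its C9 carries a phenyl ring and one hydrogen and is joined to N4, and N4 is joined to the terminal nitrogen N7. As drawn, N4 bears a formal positive charge and N7 a formal negative one. The other molecule is methyl vinyl sulfide: C5 carries one hydrogen and a methylthio group, whose sulfur is bonded directly to C5, and C2 is a methylene end.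

The product holds one new ring of five atoms, two nitrogens and three carbons. New on the product side are the bonds C9-C5 and N7-C2. C9-N4 drops to a single bond, and C5-C2 drops to a single bond. N4 and N7 carry no formal charge in the ring. The phenyl ring on C9 and the methylthio group on C5 now stand on neighbouring ring carbons, both drawn as stereocentres with a defined configuration.

The geometries come from B3LYP-D3(BJ)/def2-SVP and stay the same at both levels; all energies are electronic energies in the gas phase; reaction energies are differences between the separate, relaxed molecules of the two sides. This step's reaction energy is -27.3 kcal/mol at B3LYP-D3(BJ)/def2-SVP and -34.3 kcal/mol at ωB97M-V/def2-TZVP; that is a shift of -7.0 kcal/mol. Over 719 counted steps of this class, the shift has its median at -5.9 kcal/mol; -7.4 kcal/mol to -4.4 kcal/mol holds eight of ten; this step is among those counted and lies inside that span. On a further step of the class, the reaction energy at ωB97M-V/def2-TZVP is estimated as the one at B3LYP-D3(BJ)/def2-SVP less 5.9 kcal/mol, give or take 1.5 kcal/mol, as far as that span reaches from the median; the margin is on the shift between the two levels alone, not on how accurate either level is. On this step: -27.3 kcal/mol less 5.9 kcal/mol gives -33.2 kcal/mol, where ωB97M-V/def2-TZVP gives -34.3 kcal/mol, 1.1 kcal/mol away, inside the margin.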